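I make molecules for a living, so I read a result like this by following atoms along the drawing. At the reactant end of the path sits the ketone `C[C:2]([CH3:3])=[C:8](C)[C:4](=[O:1])c1ccoc1`. Its carbonyl carbon C4 holds the oxygen O1 and a furan ring, and C4 is joined to C8. C8 carries a methyl group of its own and is double-bonded to C2. C2 in turn carries two methyl groups, and one of these, C3, holds the hydrogen H3 that this step is about. So C3, C2, C8, C4 and O1 form one open chain, with C3 at one end and O1 at the other.

With labels on the reacting atoms, the change is `C[C:2]([CH3:3])=[C:8](C)[C:4](c1ccoc1)=[O:1]>>C[C:2](=[CH2:3])/[C:8](C)=[C:4](/c1ccoc1)[OH:1]`.

As drawn, from left to right, this step is a [1,5] sigmatropic shift of hydrogen from a methyl group, cis to the carbonyl group, to the oxygen of an enone or enal, giving a dienol.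

Reading the two sides against each other, H3-C3 breaks and H3-O1 forms. Along the chain, C3-C2 rises to a double bond, C2-C8 drops to a single bond, C8-C4 rises to a double bond and C4-O1 drops to a single bond. On the right, C3 has become a methylene end on C2, O1 carries the former H3 as a hydroxyl group, and C4 keeps the furan ring. The furan ring is drawn alike on both sides, and so are the remaining methyl groups. That is what the drawing gives me; the rest has to come from the calculation.

For the numbers that come next, unless the sentence names something else, read every energy as electronic energy at B3LYP-D3(BJ)/def2-SVP in the gas phase and every barrier as measured from the minimum at the reactant end of the path. Likewise, by bond order is meant the Wiberg bond order in the IAO basis, by charge the IAO charge. The path runs in one stage.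

The atom to watch is H3, with its two partners C3 and O1. At 9% of the stretch of the path in which the bonds change, the electronic energy at B3LYP-D3(BJ)/def2-SVP in the gas phase is 10.5 kcal/mol above the minimum at the reactant end of the path, with H3-O1 at 1.79 Å (bond order 0.05), H3-C3 at 1.10 Å (0.87).

Where does the transition state lie? The transition state comes at 46% of the stretch of the path in which the bonds change. How far have the bond changes come there? Judged by how far the bond changes have come at the transition state, 54% on average (under 40% early, over 60% late), the transition state is central; the per cent of the stretch says where it lies on the way, which is another measure. How high is that top? The climb comes out as a 26.4 kcal/mol barrier at B3LYP-D3(BJ)/def2-SVP in the gas phase, in electronic energy, above the minimum at the reactant end of the path. Beside it, the calculation puts a 30.9 kcal/mol barrier at ωB97M-V/def2-TZVP//B3LYP-D3(BJ)/def2-SVP in the gas phase, in electronic energy, above the minimum at the reactant end of the path.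

Past the top, the atoms to look at are again H3, O1 and C3. At 96% of the stretch of the path in which the bonds change, the electronic energy at B3LYP-D3(BJ)/def2-SVP in the gas phase is 15.0 kcal/mol above the minimum at the reactant end of the path, with H3-O1 at 0.98 Å (bond order 0.76), H3-C3 at 1.84 Å (0.08). The path goes on beyond the point at 96% of that stretch: the energy there is still 4.4 kcal/mol above the minimum at the product end of the path. For the step as a whole, the calculation finds a reaction energy of 10.6 kcal/mol at B3LYP-D3(BJ)/def2-SVP in the gas phase, in electronic energy, between the minima at the two ends of the path.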